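`COC(=O)C[C:8]#[N+:9][S-:7].c1cc([C:4]#[CH:5])co1`

I have to make C8-C4 and S7-C5 in this step: `COC(=O)C[C:8]#[N+:9][S-:7].c1cc([C:4]#[CH:5])co1>>COC(=O)C[c:8]1[n:9][s:7][cH:5][c:4]1-c1ccoc1`. No bond breaks as drawn. C8-N9 is a triple bond on the left, and so is C4-C5. On the right both stand inside a new ring. C8 bonds to C4, the alkyne carbon that bears the furan ring. S7 bonds to C5, the terminal carbon with its hydrogen. I count the ring of the product: C8, N9, S7, C5, C4, five atoms. C8 keeps its side chain, a methylene carrying the methyl ester. On the left N9 has the formal plus and S7 the formal minus. On the right the drawing has no formal charges.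

The step drawn here, read from left to right, is a 1,3-dipolar cycloaddition of a nitrile sulfide to an alkyne.

I work with one set of geometries. The saddle point and the minima on both sides were optimised at B3LYP-D3(BJ)/def2-SVP, and every other level is a single point on those geometries. Two questions are open. How high is the barrier at the geometry's own level? How far does that number differ at the other levels?

I fix my terms: unless something else is named, an energy here is an electronic energy at B3LYP-D3(BJ)/def2-SVP in the gas phase, and a barrier is counted from the separated molecules.

I start with the shifts and go through the names one by one. The basis set goes first: in electronic energy in the gas phase, the change from B3LYP-D3(BJ)/def2-SVP to B3LYP-D3(BJ)/6-31G(d)//B3LYP-D3(BJ)/def2-SVP moves the barrier, counted from the separated molecules, by 0.1 kcal/mol, which counts as about the same. Next I take away the suffix of that name: in electronic energy in the gas phase, the change from B3LYP-D3(BJ)/def2-SVP to B3LYP/6-31G(d)//B3LYP-D3(BJ)/def2-SVP raises the barrier, counted from the separated molecules, by 11.4 kcal/mol. Then I put another name before the slash, on the basis set of the geometry's own level: in electronic energy in the gas phase, the change from B3LYP-D3(BJ)/def2-SVP to PBE0-D3(BJ)/def2-SVP//B3LYP-D3(BJ)/def2-SVP moves the barrier, counted from the separated molecules, by 0.3 kcal/mol, which counts as about the same. Another name again, on the basis set of the first two shifts: in electronic energy in the gas phase, the change from B3LYP-D3(BJ)/def2-SVP to M06-2X/6-31G(d)//B3LYP-D3(BJ)/def2-SVP raises the barrier, counted from the separated molecules, by 4.1 kcal/mol. The last level changes both parts of the name: in electronic energy in the gas phase, the change from B3LYP-D3(BJ)/def2-SVP to ωB97X-D/def2-TZVP//B3LYP-D3(BJ)/def2-SVP raises the barrier, counted from the separated molecules, by 6.9 kcal/mol.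

Now the barriers themselves, in that order. For this saddle point the calculation has a 4.6 kcal/mol barrier in electronic energy above the separated molecules at B3LYP-D3(BJ)/def2-SVP in the gas phase. Next I write down a 4.8 kcal/mol barrier in electronic energy above the separated molecules at B3LYP-D3(BJ)/6-31G(d)//B3LYP-D3(BJ)/def2-SVP in the gas phase. Then comes a 16.0 kcal/mol barrier in electronic energy above the separated molecules at B3LYP/6-31G(d)//B3LYP-D3(BJ)/def2-SVP in the gas phase. The saddle point also carries a 4.3 kcal/mol barrier in electronic energy above the separated molecules at PBE0-D3(BJ)/def2-SVP//B3LYP-D3(BJ)/def2-SVP in the gas phase. After that stands an 8.7 kcal/mol barrier in electronic energy above the separated molecules at M06-2X/6-31G(d)//B3LYP-D3(BJ)/def2-SVP in the gas phase. I close the barriers with an 11.5 kcal/mol barrier in electronic energy above the separated molecules at ωB97X-D/def2-TZVP//B3LYP-D3(BJ)/def2-SVP in the gas phase.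

One question remains. What separates the two starting molecules from the ring product, level by level? I keep the same order. I begin with a reaction energy in electronic energy between the separate, relaxed molecules of the two sides at B3LYP-D3(BJ)/def2-SVP in the gas phase that comes to -84.0 kcal/mol. Next I note a reaction energy in electronic energy between the separate, relaxed molecules of the two sides at B3LYP-D3(BJ)/6-31G(d)//B3LYP-D3(BJ)/def2-SVP in the gas phase that comes to -85.1 kcal/mol. Then comes a reaction energy in electronic energy between the separate, relaxed molecules of the two sides at B3LYP/6-31G(d)//B3LYP-D3(BJ)/def2-SVP in the gas phase that comes to -76.0 kcal/mol. The step also has a reaction energy in electronic energy between the separate, relaxed molecules of the two sides at PBE0-D3(BJ)/def2-SVP//B3LYP-D3(BJ)/def2-SVP in the gas phase that comes to -94.1 kcal/mol. After that stands a reaction energy in electronic energy between the separate, relaxed molecules of the two sides at M06-2X/6-31G(d)//B3LYP-D3(BJ)/def2-SVP in the gas phase that comes to -85.9 kcal/mol. I end with a reaction energy in electronic energy between the separate, relaxed molecules of the two sides at ωB97X-D/def2-TZVP//B3LYP-D3(BJ)/def2-SVP in the gas phase that comes to -87.7 kcal/mol.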